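The sulfine `CC(C)/[CH:3]=[S+:5]/[O-:1]` carries an isopropyl group and one hydrogen on C3, which is double-bonded to S5; S5 bears the formal positive charge and O1 the formal negative charge. The alkene `C[C:6](C(F)(F)F)=[CH2:9]` has a methyl group and a trifluoromethyl group on C6, and its other end, C9, is a methylene end. The product drawn is `CC(C)[C@@H:3]1[S:5][O:1][C@:6](C)(C(F)(F)F)[CH2:9]1`. As drawn, from left to right, this step is a 1,3-dipolar cycloaddition of a sulfine (a thiocarbonyl oxide) to an alkene. This sulfine has two forms, and this step starts from the one with the larger group on carbon across from the oxygen; its barrier and reaction energy count from that form alone. Two bonds form: C3-C9 joins the sulfine carbon to the methylene end of the alkene, and O1-C6 joins the sulfine oxygen to the alkene carbon that bears both substituents. C3-S5 drops to a single bond, as does C9-C6. The formal charges are absent from the product, in which C3, S5, O1, C6 and C9 make up a five-membered ring. C3 and C6 are stereocentres there, and the drawing fixes the configuration at each. The transition state of this step is the exo one, with the methyl group on the alkene as the reference group. Every barrier here is an electronic energy at B3LYP-D3(BJ)/def2-SVP; the geometries are those optimised in the gas phase, and a solvent model enters by single-point energies on them; as its zero a barrier has the separated molecules. This step's barrier stands at 6.9 kcal/mol in the gas phase and at 7.7 kcal/mol in a conductor-like polarizable continuum model of toluene, a shift of +0.8 kcal/mol with the change of medium. Across the 492 steps counted in this class, eight of ten shifts lie from +0.7 kcal/mol to +1.9 kcal/mol, around a median of +1.3 kcal/mol; this step belongs to those counted and lies within that span. Should a further step of the class come up, the barrier in the conductor-like model of toluene is estimated as the one in the gas phase plus 1.3 kcal/mol, in most cases within 0.6 kcal/mol (so far does the span reach from its median); the margin is on the shift alone, not on how true the continuum model is. Worked through for this step, 6.9 kcal/mol plus 1.3 kcal/mol equals 8.2 kcal/mol, while the conductor-like model of toluene gives 7.7 kcal/mol, so that 0.5 kcal/mol lies between the two, inside the margin; with nothing added the gap would be 0.8 kcal/mol.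

How often such an estimate holds was counted on some computed cases of the class; for further cases it may hold less often.

The def2-SVP basis is too small for the bonds of oxidised sulfur. This step's gas-phase barrier is better taken from ωB97M-V/def2-TZVP, which on the same geometries gives 18.2 kcal/mol.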